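In `Cc1ccc([NH2+:5][BH3-:9])cc1.O=[C:3]=[O:7]>>Cc1ccc([NH:5][BH2:9])cc1.O=[CH:3][OH:7]`, nitrogen N5 carries a benzene ring with a methyl group para to it, the hydrogen H5, a second hydrogen and the boron B9. N5 bears a formal positive charge and B9 a formal negative charge. Besides H9, B9 holds two further hydrogens. In the other reactant, C3 is doubly bonded to O7 and to a second oxygen.

On the product side, C3 holds the former H9, O7 and the second oxygen, and O7 holds the former H5. Two bonds form, H5-O7 and H9-C3, and two break, H5-N5 and B9-H9. C3-O7 drops to a single bond. As drawn, from left to right, this step is a transfer of two hydrogens from an amine borane to carbon dioxide.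

Which structures do the energies rest on? The saddle point and the minima on both sides were optimised at B3LYP-D3(BJ)/def2-SVP in the gas phase, and every other level here is a single point on those structures.

How high is the saddle point above its starting complex? Barriers are counted from the complex of the two partners; unless something else is named they are given in electronic energy, in the gas phase, at B3LYP-D3(BJ)/def2-SVP. For this transfer of H9 and H5, the calculation finds a barrier in electronic energy above the complex of the two partners at B3LYP-D3(BJ)/def2-SVP in the gas phase that comes to 21.3 kcal/mol.

What do the other levels give on the same structures? The neighbour by name comes first, with a barrier in electronic energy above the complex of the two partners at B3LYP/def2-SVP//B3LYP-D3(BJ)/def2-SVP in the gas phase that comes to 22.3 kcal/mol. Changing the basis set brings a barrier in electronic energy above the complex of the two partners at B3LYP-D3(BJ)/def2-TZVP//B3LYP-D3(BJ)/def2-SVP in the gas phase that comes to 23.3 kcal/mol. A second functional on that basis set brings a barrier in electronic energy above the complex of the two partners at PBE0-D3(BJ)/def2-TZVP//B3LYP-D3(BJ)/def2-SVP in the gas phase that comes to 20.7 kcal/mol. A third functional, with a basis set of its own, brings a barrier in electronic energy above the complex of the two partners at M06-2X/6-311+G(d,p)//B3LYP-D3(BJ)/def2-SVP in the gas phase that comes to 24.8 kcal/mol. A fourth functional, back on the opening basis set, brings a barrier in electronic energy above the complex of the two partners at ωB97X-D/def2-SVP//B3LYP-D3(BJ)/def2-SVP in the gas phase that comes to 23.9 kcal/mol.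

What separates the two ends of the path? The optimised structures yield a -1.1 kcal/mol reaction energy in electronic energy between the minima at the two ends of the path at B3LYP-D3(BJ)/def2-SVP in the gas phase. Taken in the same order, the next two levels give a -0.2 kcal/mol reaction energy in electronic energy between the minima at the two ends of the path at B3LYP/def2-SVP//B3LYP-D3(BJ)/def2-SVP in the gas phase and a -0.9 kcal/mol reaction energy in electronic energy between the minima at the two ends of the path at B3LYP-D3(BJ)/def2-TZVP//B3LYP-D3(BJ)/def2-SVP in the gas phase. Then come a -0.5 kcal/mol reaction energy in electronic energy between the minima at the two ends of the path at PBE0-D3(BJ)/def2-TZVP//B3LYP-D3(BJ)/def2-SVP in the gas phase and a -3.4 kcal/mol reaction energy in electronic energy between the minima at the two ends of the path at M06-2X/6-311+G(d,p)//B3LYP-D3(BJ)/def2-SVP in the gas phase. The fourth functional closes the series with a -1.5 kcal/mol reaction energy in electronic energy between the minima at the two ends of the path at ωB97X-D/def2-SVP//B3LYP-D3(BJ)/def2-SVP in the gas phase.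

How far does each barrier stand from the one at the level of the geometry? For the neighbour by name, in electronic energy in the gas phase, the change from B3LYP-D3(BJ)/def2-SVP to B3LYP/def2-SVP//B3LYP-D3(BJ)/def2-SVP moves the barrier, counted from the complex of the two partners, by 1.0 kcal/mol, which counts as about the same. With the basis set changed, in electronic energy in the gas phase, the change from B3LYP-D3(BJ)/def2-SVP to B3LYP-D3(BJ)/def2-TZVP//B3LYP-D3(BJ)/def2-SVP raises the barrier, counted from the complex of the two partners, by 2.0 kcal/mol. For the second functional, in electronic energy in the gas phase, the change from B3LYP-D3(BJ)/def2-SVP to PBE0-D3(BJ)/def2-TZVP//B3LYP-D3(BJ)/def2-SVP moves the barrier, counted from the complex of the two partners, by 0.6 kcal/mol, which counts as about the same. For the third functional, in electronic energy in the gas phase, the change from B3LYP-D3(BJ)/def2-SVP to M06-2X/6-311+G(d,p)//B3LYP-D3(BJ)/def2-SVP raises the barrier, counted from the complex of the two partners, by 3.5 kcal/mol. For the fourth functional, in electronic energy in the gas phase, the change from B3LYP-D3(BJ)/def2-SVP to ωB97X-D/def2-SVP//B3LYP-D3(BJ)/def2-SVP raises the barrier, counted from the complex of the two partners, by 2.6 kcal/mol.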